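Start with what sits on the reacting atoms in `FC(F)[C:9]([C:3]1=[C:5]([CH3:6])CCCC1)=[O:8]>>FC(F)/[C:9](=[C:3]1\CCCC[C:5]1=[CH2:6])[OH:8]`: a methyl group on C5 and, on the neighbouring ring carbon C3, a carbonyl group that bears a difluoromethyl group. The step drawn here, read from left to right, is a [1,5] sigmatropic shift of hydrogen from a methyl group, cis to the carbonyl group, to the oxygen of an enone or enal, giving a dienol. What do you have on the left? A six-membered carbon ring, with C5-C3 as its one double bond and four methylene groups making up the rest. C6 is the methyl carbon, and H6 is one of its three hydrogens. C9 is the carbonyl carbon, and O8 is its oxygen. Which bonds must change? H6-C6 breaks and H6-O8 forms. C6-C5 rises to a double bond, and C3-C9 rises to a double bond. C5-C3 drops to a single bond, and C9-O8 drops to a single bond. What does the product bear that is new? It has a methylene end at C6 and a hydroxyl group on C9, made up of O8 and H6. The geometries come from B3LYP-D3(BJ)/def2-SVP; the barriers, electronic energies in the gas phase, count from the reactant at its lowest located minimum. This step's barrier is 33.2 kcal/mol at M06-2X/def2-TZVP and 33.4 kcal/mol at ωB97M-V/def2-TZVP: it moves by +0.2 kcal/mol. In its class 225 steps are computed alike, median move +0.5 kcal/mol; between +0.2 kcal/mol and +0.8 kcal/mol fall eight of ten moves: this step lies at the lower edge of that span. Add the class's median to a barrier at M06-2X/def2-TZVP: in eight of ten or more of these steps the sum lay within 0.3 kcal/mol of the barrier at ωB97M-V/def2-TZVP; on a next step of the class allow for as much. With no median added, this step's two barriers, 33.2 kcal/mol and 33.4 kcal/mol, are 0.2 kcal/mol apart; the sum comes to 33.7 kcal/mol with the median, 0.3 kcal/mol away: within the allowance; here the barrier at M06-2X/def2-TZVP taken as it is lies nearer than the sum. None of the 225 steps counted is this step.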